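`CS[C:4](=[S:6])[O:1][C@@H:8](C)[CH2:9]C#N`

You have three bonds to settle here, H9-S6, H9-C9 and C8-O1, and you find them all in the drawn reaction: `CS[C:4](=[S:6])[O:1][C@@H:8](C)[CH2:9]C#N>>CS[C:4]([SH:6])=[O:1].C/[CH:8]=[CH:9]\C#N`. As drawn, from left to right, this step is a Chugaev elimination.

What are you starting from? One molecule, `CS[C:4](=[S:6])[O:1][C@@H:8](C)[CH2:9]C#N`. Its C4 carries a methylthio group, the thione sulfur S6 and the oxygen O1, and O1 is tied to C8. What sits on C8? A hydrogen, a methyl group and C9. C8 is a stereocentre as drawn. C9 is a methylene carbon carrying H9, a second hydrogen and the cyano group.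

What do you get on the other side? Two molecules. One is `CS[C:4](=[O:1])[SH:6]`, where C4 carries the methylthio group, the thiol sulfur S6 and the carbonyl oxygen O1. The other is `C/[CH:8]=[CH:9]\C#N`, a nitrile with the methyl and cyano groups cis across C8 and C9, and one hydrogen on each of those two carbons.

Now the bonds. H9 passes from C9 to S6: H9-C9 breaks and H9-S6 forms. C8-O1 breaks as well. C9-C8 rises to a double bond, O1-C4 rises to a double bond, and C4-S6 drops to a single bond.

The energies are electronic, in the gas phase; reaction energies are differences between the separate, relaxed molecules of the two sides; only the level of the energy changes: the geometries are those of B3LYP-D3(BJ)/def2-SVP. At M06-2X/def2-TZVP this step's reaction energy is 12.9 kcal/mol; at ωB97M-V/def2-TZVP it is 12.0 kcal/mol: a shift of -0.9 kcal/mol. In this class, with 148 steps counted, the same change of level shifts the reaction energy by -0.8 kcal/mol in the median, by -1.5 kcal/mol to -0.3 kcal/mol in eight of ten; this step is among those counted and lies inside that span. As to a further step of the class, take 0.8 kcal/mol off its reaction energy at M06-2X/def2-TZVP to estimate the one at ωB97M-V/def2-TZVP, allowing 0.7 kcal/mol, as far as that span reaches from the median; it is the shift's spread that the margin measures: how near either level comes to the true value is another matter. This step by the rule: 12.9 kcal/mol less 0.8 kcal/mol comes to 12.1 kcal/mol; at ωB97M-V/def2-TZVP the calculation gives 12.0 kcal/mol, a gap of 0.1 kcal/mol, inside the margin.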